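`O=c1o[cH:1][cH:2][cH:3][cH:4]1.CO/[CH:9]=[CH:6]\C>>CO[C@@H:9]1[C@H:1]2OC(=O)[C@H:4]([CH:3]=[CH:2]2)[C@@H:6]1C`

`O=c1o[cH:1][cH:2][cH:3][cH:4]1.CC/[CH:9]=[CH:6]\C>>CC[C@@H:9]1[C@H:1]2OC(=O)[C@H:4]([CH:3]=[CH:2]2)[C@@H:6]1C`

Taken from left to right as drawn, each of the two reactions is a Diels-Alder reaction of a 2-pyrone with an alkene.

Both reactions start from the same pyrone, and in both the alkene carries a methyl group on C6. On the left-hand side of each stand two separate molecules: that pyrone, with C1 joined to the ring oxygen and C4 joined to the carbonyl carbon, and an alkene with its double bond C6-C9. On the right-hand side of each stands one molecule. It has two bonds that the left-hand side lacks: C4-C6 forms and C1-C9 forms. With the pyrone drawn with double bonds between C1 and C2 and between C3 and C4, C2-C1 and C4-C3 each drop to a single bond, and C3-C2 rises to a double bond. C6-C9 drops to a single bond. The ring oxygen and the carbonyl carbon now span C1 and C4 as a bridge. The one group that is changed stands on C9. The methoxy member has a methoxy group there, joined through its oxygen; the ethyl member has an ethyl group there, joined through its methylene carbon. On the left-hand side that group sits on one end of the double bond; on the right-hand side it sits on the same carbon, now bonded to C1 and C6.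

Which member has the lower, that is the more negative, reaction energy is said only for differences above 1.0 kcal/mol; reactants and products keep the structures optimised at B3LYP-D3(BJ)/def2-SVP, at whichever level their energy is computed; neither the kind of energy nor the medium changes: each number is an electronic reaction energy in the gas phase; either member's reaction energy is a difference between the separate, relaxed molecules of the two sides: right-hand side less left-hand side.

At B3LYP/def2-SVP, -12.9 kcal/mol is computed as the reaction energy of the methoxy member, -13.7 kcal/mol as that of the ethyl member: a difference of 0.8 kcal/mol, too close to call.

At B3LYP-D3(BJ)/def2-SVP the reaction energy of the methoxy member is -22.5 kcal/mol and that of the ethyl member -24.2 kcal/mol: the ethyl member is lower in reaction energy by 1.7 kcal/mol.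

The difference, the ethyl member's reaction energy less the methoxy member's, is itself a reaction energy: that of a formal exchange, the ethyl member's reaction run forwards and the methoxy member's run backwards.

The step from B3LYP/def2-SVP to B3LYP-D3(BJ)/def2-SVP changes the reaction energy of the methoxy member by -9.6 kcal/mol and that of the ethyl member by -10.5 kcal/mol; that takes the difference from -0.8 kcal/mol to -1.7 kcal/mol: a change of 0.9 kcal/mol.

For this class the count runs over 168 pairs, which draw on 123 reactions: a pair's difference changes by a median of 0.7 kcal/mol, against 9.7 kcal/mol for a reaction energy alone, both as sizes; in eight pairs out of ten the change is 1.2 kcal/mol or less; ranking is possible at B3LYP/def2-SVP for 125 pairs: at B3LYP-D3(BJ)/def2-SVP the ranking comes out the same in 107, opposite in none, too close to call in 18; this pair is one of the pairs counted for the class.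

Given a further pair from this class, carry the difference at B3LYP/def2-SVP over unchanged; eight times out of ten the difference at B3LYP-D3(BJ)/def2-SVP lies within 1.2 kcal/mol of that; of the 125 ranked pairs the ranking survives in 107; for a single reaction energy the median shift is 9.7 kcal/mol: at least twice a difference's 0.7 kcal/mol; the counts compare one setting with the other and give no verdict on either level.

This pair: a change of 0.9 kcal/mol in the difference, within the 1.2 kcal/mol that covers eight pairs in ten; no ranking can be given at B3LYP/def2-SVP; at B3LYP-D3(BJ)/def2-SVP the ethyl member is the lower.

How often such an estimate holds was counted on some computed cases of the class; for further cases it may hold less often.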